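I read what changes first: `CC1(C)C([C:2](c2cn(CCCO)c3ccccc23)=[O:3])C1(C)C.[RuH:5]<-1<-2<-3<-4<-56(<-[NH2:4]CC[N]6S(=O)(c6ccc(cc6)C)=O)<-[c]6([cH]5[c]4([cH]1[c]3([cH]62)C)C)C>>CC1(C)C([C@H:2](c2cn(CCCO)c3ccccc23)[OH:3])C1(C)C.[Ru:5]1<-2<-3<-4<-5<-6(<-[cH]7[c]2([cH]6[c]3([cH]5[c]74C)C)C)[N](S(=O)(c2ccc(cc2)C)=O)CC[NH:4]1`. By the drawing, C2-H5 and O3-H4 form, and Ru5-H5 and N4-H4 break. The source of the energies and structures is OrbMol v2, which is a neural network potential. Arrows mark ligand atoms that lend electrons to the metal, and neighbouring carbons with arrows are held side-on as one unit. As drawn, the step is a transfer of two hydrogens, one from ruthenium and one from nitrogen, to a carbonyl group. What sits on the metal? In the starting complex Ru5 bears mesitylene and a tosylated ethylenediamine. H5 sits on Ru5 and H4 on N4. Now the other partner. C2 is a carbonyl carbon, with O3 on it. One side bears a cyclopropane ring with methyl groups. The other bears a fused aromatic ring system whose nitrogen carries a hydroxypropyl chain. The two drawn molecules lie together as one complex at the start and at the end. In the arrangement computed, the aromatic ring on C2 faces the ring ligand of Ru5.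

The forecaster saw the drawing, the kind of step, the method and a note on the starting form, and no number. The forecaster judged C2 a poor hydride acceptor: the fused ring system on it donated electrons through its nitrogen, and that conjugation was lost as C2 turned tetrahedral. It expected the cyclopropyl group to crowd the approach of H5 and to strain the new centre, despite some extra donation from its bent bonds. It reasoned that both effects raised the barrier above that of a simple aryl methyl ketone and made the step less favourable. It also judged that the start already held O3 by a hydrogen bond to N4-H4, and that contact between the aromatic ring on C2 and the mesitylene helped the saddle point, though partly present at the start too, and it settled on a middling barrier. The forecaster expected a concerted but uneven transfer, with the hydride leading, H4 lagging, and the saddle point somewhat late. It reasoned that donation from the amido nitrogen and a lingering hydrogen bond to the alcohol helped the final form, yet that losing the conjugation and the metal-hydride bond left the step uphill.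

Now the calculation. OrbMol v2 was fitted to ωB97M-V/def2-TZVPD, and a small network trained at this level on similar steps corrected the electronic energies. Before the energies, one note. Electronic energies hold no zero-point energy, and a hydrogen moves in this step. Barriers are counted from the starting form, as gas-phase electronic energy. The step climbs to a saddle point 22.6 kcal/mol above the start. The start is one located arrangement of the partners, in one conformer, which need not be the lowest. The forecast of 14.0 kcal/mol for the barrier proved 8.6 kcal/mol too low. The step ends 12.7 kcal/mol above its start. On end minus start the forecaster offered 7.0 kcal/mol, which is 5.7 kcal/mol too low. The final form then faces 9.9 kcal/mol for the reverse step.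

Now the geometry, hydride side first. C2-H5 reads 1.23 Å at the top of the barrier. The guess for C2-H5 in the transition structure, 1.45 Å, turned out 0.22 Å too long. Ru5-H5 is 1.88 Å at the top of the barrier. On Ru5-H5 at the transition state the forecaster named 1.76 Å, which is 0.12 Å too short. Then the proton side. At the top of the barrier O3-H4 stands at 1.31 Å, and N4-H4 comes to 1.19 Å at the top of the barrier. The hydride still bridges metal and carbon at the transition state, nearer to carbon, while the proton is on the move. I check the frame around them. O3-C2 is 1.33 Å at the top of the barrier, and Ru5-N4 comes to 2.09 Å at the top of the barrier. The angle Ru5-H5-C2 measures 151° at the top of the barrier, and the angle N4-H4-O3 measures 167° at the top of the barrier. Two notes to end. The path runs through to the alcohol, and it is less sure that no ion pair, with the hydride alone moved, lies on the way behind a saddle point of its own. No bond lengths are given for the start and the end, as too few were checked.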